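How far does the barrier of this step depend on the way it is calculated, and what can I allow for on a next step like it?

Let us start with the groups on the ring, as drawn in `CO[C:6]1=[C:1](OC)[C@H:9](c2ccco2)[C:8]1=O>>CO[C:6](/[C:1](OC)=[CH:9]/c1ccco1)=[C:8]=O`. As drawn, from left to right, this step is an electrocyclic ring opening of a cyclobutenone to a vinylketene.

The reactant is a four-membered ring made of carbon alone. Going round it, you meet C6, C1, C9 and C8, and C8 is bonded back to C6. C6 and C1 are the two ends of the ring's double bond, and each of them carries a methoxy group through its oxygen. C9 is the one saturated carbon of the ring: it bears a hydrogen and a furyl group, joined through the furan carbon next to the furan oxygen, and it is a stereocentre as drawn. C8 is the carbonyl carbon, and beyond its doubly bonded oxygen it has only its two ring neighbours, C6 and C9.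

The step has one reactant and one product, so no atom enters or leaves. C8-C9 breaks, and the ring is gone. C8-C6 rises to a double bond, C1-C9 rises to a double bond, and C6-C1 drops to a single bond. Each of these three pairs of atoms is already joined in the reactant. What is new in the product is the ketene unit, with C8 doubly bonded to both C6 and its oxygen, and the alkene C1-C9, whose C9 bears its hydrogen and furyl group and is no stereocentre now. The furan ring and both methoxy groups stand untouched.

Geometries from B3LYP-D3(BJ)/def2-SVP; on them electronic energies in the gas phase, barriers from the minimum at the reactant end of the path. This step's barrier reads 21.2 kcal/mol at B3LYP/def2-SVP and 20.3 kcal/mol at B3LYP-D3(BJ)/def2-SVP, a move by -0.9 kcal/mol. Its class, 91 steps computed alike, has a median of -0.6 kcal/mol for that change, with eight of ten from -1.0 kcal/mol to -0.3 kcal/mol: this step lies inside that span. For a next step of this class computed alike: add the class's median to the barrier at B3LYP/def2-SVP and allow for 0.4 kcal/mol: so near the sum came to the barrier at B3LYP-D3(BJ)/def2-SVP in eight of ten or more of these steps. Tried on this step: 20.6 kcal/mol expected, 20.3 kcal/mol found at B3LYP-D3(BJ)/def2-SVP: off by 0.3 kcal/mol, inside the allowance.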